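How high is the barrier in this selenoxide step, and what does its transition state look like?

Let us begin with what the forecaster could see, and what it could not. It had the drawn step, with the bonds that change: `COC/[CH:4]=[CH:7]/[CH2:2][Se@:3](C)=[O:8]>>COC[C@H:4]([CH:7]=[CH2:2])[O:8][Se:3]C`. It had no energy, no length and no bond order from the calculation.

Read the left side with me. C4 and C7 share a double bond, and C4 carries the methoxymethyl group. C7 is joined to the methylene carbon C2, and C2 is bound to Se3. Se3 bears a methyl group and a double bond to O8. On the right side, O8 sits on C4 and keeps its single bond to Se3, and C2 has parted from selenium. So C4-O8 forms and C2-Se3 breaks. C4-C7 drops to a single bond, C7-C2 rises to a double bond, and Se3-O8 drops to a single bond. Follow the chain from O8 through Se3, C2 and C7 to C4: those are five atoms, and the new bond joins the two ends.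

As drawn, from left to right, this step is a [2,3]-sigmatropic rearrangement of an allylic sulfoxide or selenoxide (the Mislow-Evans type).

From these structures the forecaster reasoned that the selenium-oxygen bond was weak. It thought that the oxygen was strongly nucleophilic and that the carbon-selenium bond was long and easily stretched. It argued that swapping a weak selenium-oxygen double bond and a carbon-selenium bond for a strong carbon-oxygen single bond and a selenium-oxygen single bond would make the step clearly downhill. The forecaster concluded that a step so downhill should have an early transition state. The breaking C2-Se3 bond should be only moderately stretched there, and the forming C4-O8 bond should still be rather long. The forecaster assumed ordinary carbon-selenium and carbon-oxygen distances as its starting points for these two lengths. The forecaster inferred that the driving force and the ease of such a step would decide the height of the barrier.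

Now to the calculation, and to the lengths. Take the breaking bond: the optimised structures give a C2-Se3 distance of 2.06 Å at the reactant end of the path and a C2-Se3 distance of 2.52 Å at the transition state. The forecast of 2.35 Å for C2-Se3 is 0.17 Å shorter than the calculated value.

Next comes the forming bond, with a C4-O8 distance of 1.44 Å at the product end of the path and a C4-O8 distance of 2.14 Å at the transition state. The forecast of 2.05 Å for C4-O8 is 0.09 Å shorter than the calculated value and counts as a hit.

Then there is the question of how far these two bonds have come. The charges are IAO charges and the bond orders are of Wiberg's kind, in the IAO basis, at B3LYP-D3(BJ)/def2-SVP. The two bonds of the drawing have a C4-O8 bond order of 0.31 at the transition state and a C2-Se3 bond order of 0.40. C4-O8 has made 31% of its change in bond order, and C2-Se3 has made 48% of its change in bond order. The two forming and breaking bonds have made 39% of their change in bond order on average. The blind forecast that the transition state would be early holds: the saddle point is early.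

The remaining bonds of the ring show a C7-C2 bond order of 1.44 at the transition state, a C4-C7 bond order of 1.47 and an Se3-O8 bond order of 1.15. The step has a synchronicity of 0.78 at the transition state. The path runs in two stages through a single transition state, with no minimum between them.

The charges belong here as well. Selenium has 1.06 e on Se3 at the reactant end of the path and 0.73 e on Se3 at the transition state. Its oxygen partner has -0.86 e on O8 at the reactant end of the path and -0.74 e on O8 at the transition state.

That leaves the energies, which answer your question about height. Unless the sentence names something else, read every energy as electronic energy at ωB97M-V/def2-TZVP on geometries from B3LYP-D3(BJ)/def2-SVP in the gas phase and every barrier as measured from the reactant at its lowest located minimum. For the whole step the calculation has a reaction energy of -14.8 kcal/mol between the reactant and the product, each at its lowest located minimum, in electronic energy at ωB97M-V/def2-TZVP//B3LYP-D3(BJ)/def2-SVP in the gas phase. The climb to the saddle point is a barrier that comes to 14.7 kcal/mol above the reactant at its lowest located minimum, in electronic energy at ωB97M-V/def2-TZVP//B3LYP-D3(BJ)/def2-SVP in the gas phase. The blind forecast of 14.0 kcal/mol for the barrier in electronic energy above the reactant at its lowest located minimum at ωB97M-V/def2-TZVP//B3LYP-D3(BJ)/def2-SVP in the gas phase lies 0.7 kcal/mol under the calculated value and counts as a hit.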